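`Brc1ccc(-c2ccc[c:8]([N:5]=[N+:4]=[N-:3])[n:6]2)cc1>>Brc1ccc(-c2ccc[c:8]3[n:5][n:4][n:3][n:6]23)cc1`

`c1cc(-c2ccoc2)[n:6][c:8]([N:5]=[N+:4]=[N-:3])c1>>c1cc(-c2ccoc2)[n:6]2[n:3][n:4][n:5][c:8]2c1`

The two reactions drawn here belong to one class: read from left to right, each is an azide-tetrazole ring closure.

In the 4-bromophenyl member and the 3-furyl member alike, the working part of the molecule is the same: a pyridine ring with its ring nitrogen N6, and an azide group on the neighbouring ring carbon C8. The azide is a chain of three nitrogens: N5 on C8, then N4 with the formal plus charge, then N3 at the free end with the formal minus charge. Each starting material is therefore an azidopyridine with one further group on the ring. The reaction as drawn is the same in both: the chain closes onto the ring nitrogen. One new bond forms, N6-N3, and no bond breaks. C8-N5 gains double-bond character.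

The one group that changes stands on the other ring carbon bonded to N6. The 4-bromophenyl member has a benzene ring there, with a bromine atom para to the link. The 3-furyl member has a furan ring there, a five-membered ring with one oxygen, linked through a carbon that is not bonded to that oxygen. In both members the group sits next to N6, an atom that gains a bond, and none of its own atoms gains or loses one.

The products are tetrazolopyridines: C8, N5, N4, N3 and N6 make up a new five-membered ring of four nitrogens and one carbon, fused to the pyridine ring along the C8-N6 bond.

For either member a barrier is the height above the reactant at its lowest located minimum; the geometries come from the gas phase for both media; a gap is called only where it is larger than 1.0 kcal/mol; the kind of energy and the level stay the same throughout: electronic energy, at B3LYP-D3(BJ)/def2-SVP.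

For the 4-bromophenyl member the barrier in the gas phase is 20.8 kcal/mol, for the 3-furyl member it is 19.6 kcal/mol; the 3-furyl member's is the lower by 1.2 kcal/mol.

The 4-bromophenyl member's barrier stands at 19.5 kcal/mol and the 3-furyl member's at 18.7 kcal/mol in a conductor-like polarizable continuum model of acetonitrile; with 0.8 kcal/mol between the two, the barriers are too close to call.

Going from the gas phase to the conductor-like model of acetonitrile, the barrier of the 4-bromophenyl member moves by -1.3 kcal/mol, that of the 3-furyl member by -0.9 kcal/mol; the gap, the 3-furyl member's barrier less the 4-bromophenyl member's, goes from -1.2 kcal/mol to -0.8 kcal/mol: a move of 0.4 kcal/mol.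

With 424 pairs of 368 reactions of this class counted, the median size of a barrier's move is 1.0 kcal/mol, that of a gap's move 0.3 kcal/mol; 0.5 kcal/mol or less holds for eight of ten gaps; counted over the 82 pairs whose gap is called in the gas phase: the same order in the conductor-like model of acetonitrile in 59, the other order in none, too close to call in 23; this pair is one of those counted.

With a further pair of the class in view, the gap in the conductor-like model of acetonitrile is estimated as the gap in the gas phase, plus or minus 0.5 kcal/mol in eight cases of ten; the barriers themselves move at least twice as far: 1.0 kcal/mol in the median against 0.3 kcal/mol; the 0.5 kcal/mol comes from the spread of the gaps' moves and holds nothing of the error of the continuum model.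

With 0.4 kcal/mol, the move of this pair's gap lies within the 0.5 kcal/mol that eight of ten keep; the pair's order, called in the gas phase, comes too close to call in the conductor-like model of acetonitrile.

How often such an estimate holds was counted on some computed cases of the class; for further cases it may hold less often.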